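Look at `CNC(=O)[C@H:8]([CH3:2])[N+:3](C)(C)[O-:9]>>CNC(=O)[CH:8]=[CH2:2].C[N:3](C)[OH:9]`: H2-O9 has to be made, H2-C2 and C8-N3 have to be broken. As drawn, from left to right, this step is a Cope elimination.

What is the starting molecule? It is an amine oxide, a neutral molecule that carries two formal charges: plus on N3, minus on O9. N3 has four bonds, to O9, to two methyl groups and to C8, and O9 is bonded to N3 alone. What sits on C8? Four different groups: N3, one hydrogen, the methyl carbon C2, and the carbonyl carbon of a secondary amide whose nitrogen bears one methyl group and one hydrogen. C8 is drawn as a stereocentre. C2 carries three hydrogens, and H2 is one of these three.

Where are the reacting atoms in this molecule? Follow the chain: H2 on C2, C2 on C8, C8 on N3, N3 on O9. You find H2 at one end of that chain and O9 at the other. The amide group on C8 and the two methyl groups on N3 have no bond on your list, and they stand as drawn on both sides of the arrow.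

What comes out? You get two molecules. In the first, C2-C8 rises to a double bond: this is an acrylamide, with C2 as a methylene end and C8 bearing its hydrogen and the amide carbonyl carbon. In the second, H2-O9 is the new bond: this is a hydroxylamine, with a neutral N3 bearing its two methyl groups and O9.

Counted from the reactant at its lowest located minimum; in this class one molecule passes through the saddle point; all at B3LYP-D3(BJ)/def2-SVP in the gas phase, the geometries and harmonic frequencies too. The energy that vibrations keep at absolute zero, the zero-point energy, differs between starting point and saddle point: that difference is added. A correction of -4.2 kcal/mol leads from 22.5 kcal/mol in electronic energy to 18.3 kcal/mol with zero-point energy. 63 reactions counted for the class: a median correction of -4.3 kcal/mol, four in five between -4.8 kcal/mol and -3.5 kcal/mol. Among these reactions a correction of -4.3 kcal/mol brought the electronic barrier to the one with zero-point energy, within a margin of 0.8 kcal/mol, in at least four cases in five. What the median correction gives here, 18.2 kcal/mol, misses the computed 18.3 kcal/mol by 0.1 kcal/mol: inside the margin. This step's electronic barrier is better taken from ωB97M-V/def2-TZVP, which on the same geometries gives 31.6 kcal/mol.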